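Take the ring of six atoms that the reacting atoms form at the saddle point of this reaction: `NN/[C:1](=[CH:3]/N)[NH2:8].N[CH:6]=[CH2:4]>>[H]/[N:8]=[C:1](/NN)[CH:3](N)[CH:6](N)[CH3:4]`. Which atoms are they? Go round from H8 to N8, on to C1, C3, C6 and C4, and back to H8.

Now read the two sides of the arrow. On the left you have two molecules. In one, C1 carries N8, a chain of two nitrogens and a double bond to C3, and C3 carries an amino group. In the other, C6 carries an amino group and a double bond to the methylene end C4. On the right you have one molecule. What has to happen along the ring? N8-H8 breaks. C4-H8 forms, and on the right C4 is a methyl carbon. C3-C6 forms, and that bond joins the two molecules. C1-N8 rises to a double bond. C3-C1 drops to a single bond, and C6-C4 drops to a single bond.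

Where does the geometry come from? The saddle point and the minima on both sides were optimised at B3LYP-D3(BJ)/def2-SVP, and every other level you meet here is a single point on those geometries. Two questions stay open. What does each of those levels do to the barrier, and how far apart do the numbers lie?

One convention comes before any number: unless something else is named, an energy here is an electronic energy at B3LYP-D3(BJ)/def2-SVP in the gas phase, and a barrier is counted from the separated molecules. Take the shifts ahead of the barriers, one functional after another. For the opening level in line, set against B3LYP-D3(BJ)/def2-SVP, B3LYP/def2-SVP//B3LYP-D3(BJ)/def2-SVP raises the barrier, counted from the separated molecules, by 7.7 kcal/mol, both in electronic energy in the gas phase. For the next, set against B3LYP-D3(BJ)/def2-SVP, M06-2X/def2-TZVP//B3LYP-D3(BJ)/def2-SVP raises the barrier, counted from the separated molecules, by 10.8 kcal/mol, both in electronic energy in the gas phase. And the remaining one? Set against B3LYP-D3(BJ)/def2-SVP, ωB97M-V/def2-TZVP//B3LYP-D3(BJ)/def2-SVP raises the barrier, counted from the separated molecules, by 11.5 kcal/mol, both in electronic energy in the gas phase.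

What are the barriers themselves, in that same order? Keeping the structures of the saddle point and of the minima on both sides as B3LYP-D3(BJ)/def2-SVP gave them, the barrier in electronic energy above the separated molecules in the gas phase is 19.1 kcal/mol at B3LYP-D3(BJ)/def2-SVP, 26.8 kcal/mol at B3LYP/def2-SVP, 29.9 kcal/mol at M06-2X/def2-TZVP and 30.6 kcal/mol at ωB97M-V/def2-TZVP.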